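I start with what is drawn. The reactant is `C[C:3]1=[CH:4][C:2](O)(O)[NH:8][NH:5]1`. It is a ring of five atoms: C2, C4, C3, N5 and N8. C2 carries two hydroxyl groups and sits between C4 and N8. C3 carries a methyl group and is drawn with a double bond to C4. N5 and N8 are neighbours, and each bears one hydrogen.

Now the product, `[H]/[N:8]=[NH+:5]\[C:3](C)=[CH:4]/[C-:2](O)O`. It is an open chain. C2-N8 breaks, and no new bond is made. In the drawing N5 has a formal positive charge and C2 a formal negative charge. C2 keeps its two hydroxyl groups. N8 is now drawn with a double bond to N5. So one neutral ring becomes one chain with two formal charges.

What would one expect from that alone? The forecaster reasoned that separating charge in an isolated molecule should be costly. It reasoned that the lone pairs of the two hydroxyl groups would repel a negative charge on C2, and that their inductive pull would offer only partial help. The forecaster thought the methyl group would give the cationic end weak support. The step should therefore run strongly upward in energy, and the barrier was expected to be high. The forecaster concluded that the transition state should look like the open chain, with the breaking bond already long. The forecaster argued that only one bond stretches and breaks while the electrons reorganise smoothly, so it expected a single continuous ascent with no intermediate plateau.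

Now I walk the path. I need conventions before I look at anything. For energies, the level is B3LYP-D3(BJ)/def2-SVP in the gas phase and the energies are given in electronic energy, unless something else is named; a barrier is counted from the minimum at the reactant end of the path. For the bonding, charges are IAO charges and bond orders are Wiberg bond orders in the IAO basis.

I watch one thing, the link between C2 and N8. At the start of the stretch the ring is still closed: at 1% of the stretch of the path in which the bonds change the electronic energy at B3LYP-D3(BJ)/def2-SVP in the gas phase is 6.4 kcal/mol above the minimum at the reactant end of the path, with C2-N8 at 1.56 Å (bond order 0.91).

Next I ask where the top is. The calculation gives this location: the transition state lies at 61% of the stretch of the path in which the bonds change. What does the ring look like there? The calculation finds that at 61% of the stretch of the path in which the bonds change the electronic energy at B3LYP-D3(BJ)/def2-SVP in the gas phase is 39.3 kcal/mol above the minimum at the reactant end of the path, with C2-N8 at 2.45 Å (bond order 0.32).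

On the position of the top: the blind forecast that the transition state would be late holds: judged by how far the bond changes have come, the transition state is late.

On the form of the path: the forecast that the path would run in one stage holds: the path runs in one stage.

Now the height. The calculation gives a barrier of 39.3 kcal/mol in electronic energy above the minimum at the reactant end of the path at B3LYP-D3(BJ)/def2-SVP in the gas phase. On the same geometries the second method gives a barrier of 48.6 kcal/mol in electronic energy above the minimum at the reactant end of the path at ωB97M-V/def2-TZVP//B3LYP-D3(BJ)/def2-SVP in the gas phase.

On the height: the blind forecast of 38.0 kcal/mol for the barrier in electronic energy above the minimum at the reactant end of the path at B3LYP-D3(BJ)/def2-SVP in the gas phase came out 1.3 kcal/mol too low, which counts as a hit.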